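Which groups sit at the reacting atoms of this step, and how far does its barrier depend on the kind of calculation?

Let us begin with what the drawing shows: `[CH:8]#[N+:1][NH-:2].CO/[CH:9]=[CH:5]/[N+](=O)[O-]>>CO[C@H:9]1[NH:2][N:1]=[CH:8][C@@H:5]1[N+](=O)[O-]`. As drawn, from left to right, this step is a 1,3-dipolar cycloaddition of a nitrile imine to an alkene.

Take the nitrile imine, `[CH:8]#[N+:1][NH-:2]`, a chain of three heavy atoms. C8 stands at one end, bearing one hydrogen and joined to N1 by a triple bond. N1 is the middle atom; it has no hydrogen and bears the formal positive charge. N2 stands at the other end, with one hydrogen and the formal negative charge. The substituents here are hydrogens alone.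

The alkene is `CO/[CH:9]=[CH:5]/[N+](=O)[O-]`. Its reacting atoms are the two carbons of the double bond, each with one hydrogen. C9 bears the methoxy group, attached through its oxygen, and C5 bears the nitro group, attached through its nitrogen. These two groups are drawn trans across the double bond.

Now the bonds, read from the two drawings. Each end of the chain meets one carbon of the alkene. C8-C5 forms, joining the carbon end of the chain to the carbon with the nitro group. N2-C9 forms, joining the nitrogen end to the carbon with the methoxy group. C5-C9 drops to a single bond, and C8-N1, drawn triple in the nitrile imine, is a double bond in the product.

The product, `CO[C@H:9]1[NH:2][N:1]=[CH:8][C@@H:5]1[N+](=O)[O-]`, has a new five-membered ring, closed by those two new bonds. The formal charges on N1 and N2 are gone, N2 keeps its hydrogen, and C8 keeps its hydrogen. C9 now holds the methoxy group and C5 the nitro group, each beside one hydrogen, and both carbons are drawn as stereocentres.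

Gas phase, electronic energies, barriers from the separated molecules; the geometries come from B3LYP-D3(BJ)/def2-SVP. -1.3 kcal/mol: by so much this step's barrier moves from M06-2X/def2-TZVP, 6.8 kcal/mol, to ωB97M-V/def2-TZVP, 5.5 kcal/mol. In its class, 173 steps computed alike, the same change comes to -1.2 kcal/mol in the median and to between -1.7 kcal/mol and -0.7 kcal/mol in eight of ten: this step lies inside that span. For a next step of this class computed alike: add the class's median to the barrier at M06-2X/def2-TZVP and allow for 0.5 kcal/mol: in eight of ten or more of these steps the sum lay that near the barrier at ωB97M-V/def2-TZVP. For this step too the sum came within the allowance: 5.6 kcal/mol, 0.1 kcal/mol from its barrier at ωB97M-V/def2-TZVP; with nothing added the two barriers lie 1.3 kcal/mol apart; this step is one of the 173 steps counted.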